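Let us put the reaction on the board: `C[C:8]1=[CH:6][CH:1]=[CH:7]C1.FC(F)C[CH:9]=[O:4]>>C[C@:8]12C[C@H:7]([CH:1]=[CH:6]1)[C@@H:9](CC(F)F)[O:4]2`. The five-membered ring `C[C:8]1=[CH:6][CH:1]=[CH:7]C1` carries a methyl group on C8, and C8 is one end of the chain C8, C6, C1, C7. The aldehyde `FC(F)C[CH:9]=[O:4]` has its carbonyl carbon at C9 and its oxygen at O4, and a single carbon links C9 to a difluoromethyl group. We see two bonds form, C7-C9 and C8-O4, and at the transition state the reacting atoms make a ring of six atoms, exo in both members. The second member starts from `CO[C:8]1=[CH:6][CH:1]=[CH:7]C1`, the same ring with a methoxy group on C8. The one change sits directly on an atom that gains a bond, the carbon that receives O4.

The forecaster reasoned that the ring would push electron density into C9. It expected C7-C9 to run ahead of C8-O4, with positive charge gathering on C8. It thought the methoxy group would stabilise that charge directly. It expected the methyl group to help in the same direction with a weaker effect. It concluded that the methoxy member would have the lower barrier, and it guessed how wide the gap would be.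

Energies are given in electronic energy at ωB97M-V/def2-TZVP//B3LYP-D3(BJ)/def2-SVP in the gas phase and a barrier is counted from the separated molecules, unless something else is named. The blind forecast that the methoxy member would have the lower barrier holds: the barrier in electronic energy above the separated molecules at ωB97M-V/def2-TZVP//B3LYP-D3(BJ)/def2-SVP in the gas phase for the methyl member, 16.0 kcal/mol, is higher than that for the methoxy member, 14.2 kcal/mol. With the methoxy group on C8 in place of the methyl group, the barrier in electronic energy above the separated molecules at ωB97M-V/def2-TZVP//B3LYP-D3(BJ)/def2-SVP in the gas phase of the methoxy member lies 1.8 kcal/mol below that of the methyl member. On the width of that gap, the blind forecast of 4.0 kcal/mol for the gap by which the methoxy member would lie below the other, both barriers taken in electronic energy above the separated molecules at ωB97M-V/def2-TZVP//B3LYP-D3(BJ)/def2-SVP in the gas phase, came out 2.2 kcal/mol too large.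

Now we turn to the two transition states, with one convention to fix: by bond order is meant the Wiberg bond order in the IAO basis, by charge the IAO charge, at B3LYP-D3(BJ)/def2-SVP. The group stands on C8, and C8-O4 is the new bond at that carbon. We ask about that bond now. The share of its change in bond order that C8-O4 has made at the transition state of the methoxy member, 23%, is smaller than that at the transition state of the methyl member, 30%. Each member also has its own ordering of the two bonds: at the transition state of the methyl member, C7-C9 is further along than C8-O4, and at the transition state of the methoxy member, C8-O4 is less advanced than C7-C9.

Next we go to the far end of the ring, where C7 meets C9. The two members are about the same in the share of its change in bond order that C7-C9 has made, the charge on C7 and the charge on C9, all at the transition state. Where do the transition states sit along the path? The transition state is central in both members. And where does the step end? The reaction energy in electronic energy between the separate, relaxed molecules of the two sides at ωB97M-V/def2-TZVP//B3LYP-D3(BJ)/def2-SVP in the gas phase for the methyl member, -16.4 kcal/mol, and that for the methoxy member, -15.7 kcal/mol, are about the same. We also read the two barriers from the method of the geometries: the barrier in electronic energy above the separated molecules at B3LYP-D3(BJ)/def2-SVP in the gas phase for the methoxy member, 9.9 kcal/mol, is lower than that for the methyl member, 12.9 kcal/mol.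

Now we take the two ends of the carbon-oxygen bond at the transition state. On the carbon end, the charge on C8 at the transition state of the methyl member, 0.16 e, is more negative than that at the transition state of the methoxy member, 0.32 e. On the oxygen end, the charge on O4 at the transition state of the methoxy member, -0.56 e, is more negative than that at the transition state of the methyl member, -0.51 e. Does the charge on O4 at the transition state go along with the barrier here?

In this pair the lower barrier in electronic energy above the separated molecules at ωB97M-V/def2-TZVP//B3LYP-D3(BJ)/def2-SVP in the gas phase goes with the more negative charge on O4 at the transition state.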